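What can be read off `C=C(N)[N:9]([OH:1])[NH:8]N` as drawn? N9 sits in the middle of things. It bears the hydroxyl group, made of O1 and H1, it bears N8, and it bears the carbon of an amino-substituted vinyl group. N8 carries H8 and a terminal amino group. The two hydrogens that matter thus hang on two atoms that share N9 as a neighbour.

Which bonds must change? The products are `[H][H]` and `C=C(N)[N:9]([O-:1])[N:8]=[NH2+]`. O1-H1 breaks, N8-H8 breaks, and H1-H8 forms. As drawn, O1 keeps a negative formal charge, and N8 holds a double bond to the terminal nitrogen, which carries the positive formal charge. The reacting atoms O1, H1, H8, N8 and N9 make a ring of five atoms at the transition state.

What would one expect from the structures alone? The forecaster reasoned that H1 could leave oxygen readily as a proton, while H8 would have to leave nitrogen with its electron pair. It thought that nitrogen would give up such a hydrogen reluctantly, and that the lone pair of the terminal amino group would have to push toward N8 to help. The forecaster expected a charge-separated product in the gas phase to be costly, so the barrier should be high. It also reasoned that the transition state should look like the product, so that the bond between the two hydrogens should be close to complete and the bond from nitrogen to hydrogen should be long. The forecaster judged the hydridic departure to be the harder event, so N8-H8 should be further along than H1-H8.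

How long are the three bonds at the saddle point? The calculation gives lengths of 1.02 Å for H1-H8 and 1.54 Å for N8-H8 and 1.32 Å for O1-H1 at the transition state. On the new bond, the forecast of 0.95 Å for H1-H8 came out 0.07 Å too short, which counts as a hit. On the bond from nitrogen, the forecast of 1.45 Å for N8-H8 came out 0.09 Å too short, which counts as a hit.

How far has each bond come? A word on the yardstick is needed here: the bond orders are of Wiberg's kind, in the IAO basis and the charges are IAO charges, at B3LYP-D3(BJ)/def2-SVP on the data set's geometries. By that yardstick, H1-H8 has made 46% of its change in bond order at the transition state, and O1-H1 has made 48% of its change in bond order. For this pair the calculation says that O1-H1 and H1-H8 are about equally far along at the transition state. For the third bond, N8-H8 has made 56% of its change in bond order at the transition state. On the comparison that was put to the test: the blind forecast that N8-H8 would be further along than H1-H8 at the transition state has the numbers leaning in its favour: they put N8-H8 ahead, though not by enough on every measure for a firm call. Over all three, the three forming and breaking bonds have made 50% of their change in bond order on average at the transition state, and the saddle point is central. By bond order, the saddle point lies earlier, and H1-H8 is less complete, than the forecaster expected.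

How do the two hydrogens differ in charge? The calculation gives a charge of 0.12 e on H1 at the transition state and a charge of -0.06 e on H8. Their heavy-atom partners show a charge of -0.43 e on O1 and a charge of -0.08 e on N8. The bond between the two ring nitrogens is drawn single on both sides, and the calculation finds N9-N8 with a bond order of 1.25.

How high is the barrier? The convention comes with the question: unless something else is named, an energy here is an electronic energy at B3LYP-D3/TZVP in the gas phase, and a barrier is counted from the reactant as the data set optimised it on its own. The energies are the RGD1 data set's own, at B3LYP-D3/TZVP; the set assigned the saddle point to this reaction with a trained classifier and reports no path followed from it at a DFT level; bond orders and charges are ours, at B3LYP-D3(BJ)/def2-SVP on the data set's geometries. The calculation gives a 60.2 kcal/mol barrier in electronic energy at B3LYP-D3/TZVP in the gas phase (above the reactant as the data set optimised it on its own). On that height, the blind forecast of 52.0 kcal/mol for the barrier in electronic energy at B3LYP-D3/TZVP in the gas phase (above the reactant as the data set optimised it on its own) came out 8.2 kcal/mol too low.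

How do the two sides compare? The calculation gives a reaction energy of 12.7 kcal/mol in electronic energy at B3LYP-D3/TZVP in the gas phase (between the molecules of the two sides, each as the data set optimised it on its own). For the way back, dihydrogen adding to the charge-separated product, it gives a 47.5 kcal/mol reverse barrier in electronic energy at B3LYP-D3/TZVP in the gas phase (above the separate products, each as the data set optimised it on its own).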